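`CC(C)C/[CH:9]=[CH:1]\[O:2][CH2:8][C:4]#[CH:3]`

The question is which bonds change in this step, where its transition state lies and how high its barrier stands.

In the reactant, C9 carries an isobutyl group and is double-bonded to C1, and C1 carries the ether oxygen O2. O2 is joined to the methylene carbon C8, C8 to the alkyne carbon C4, and C4 to the terminal alkyne carbon C3. The reaction as drawn is `CC(C)C/[CH:9]=[CH:1]\[O:2][CH2:8][C:4]#[CH:3]>>CC(C)C[C@H:9]([CH:3]=[C:4]=[CH2:8])[CH:1]=[O:2]`. In the product, C9 is a stereocentre that carries the isobutyl group, the aldehyde carbon C1 and the allene carbon C3. Reading the two sides against each other, C9-C3 forms and O2-C8 breaks; C1-O2 rises to a double bond, C9-C1 drops to a single bond, C3-C4 drops from a triple to a double bond and C8-C4 gains double-bond character. At the transition state the reacting atoms form a ring of six atoms. The step drawn here, read from left to right, is a propargyl Claisen-type [3,3]-sigmatropic rearrangement to an allene.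

From the structures one would expect a concerted process with no intermediate, so the path should have one barrier and run in one stage. The isobutyl group and the unsubstituted alkyne end should matter only modestly. The forecaster reasoned that the stiffer alkyne end and the less stabilised allene would put the barrier slightly above the usual range for a simple aliphatic case. The forecaster argued that O2-C8 should change before C9-C3 because it should be the weaker and polarised bond. The forecaster judged that the transition state would sit roughly midway between reactant and product.

Now the path. For its energies, barriers are counted from the minimum at the reactant end of the path; unless something else is named they are given in electronic energy, in the gas phase, at B3LYP-D3(BJ)/def2-SVP. Charges are IAO charges and bond orders are Wiberg bond orders in the IAO basis. The atoms to watch are C9, C3, O2 and C8: 2% into the stretch of the path in which the bonds change, the electronic energy at B3LYP-D3(BJ)/def2-SVP in the gas phase stands at 16.0 kcal/mol above the minimum at the reactant end of the path; C9-C3 is 2.66 Å long (bond order 0.04), O2-C8 is 1.47 Å long (0.88).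

Where does the transition state lie? The transition state comes at 40% of the stretch of the path in which the bonds change. The blind forecast that the transition state would be central does not hold: judged by how far the bond changes have come at the transition state, 38% on average (under 40% early, over 60% late), the transition state is early; the per cent of the stretch says where it lies on the way, which is another measure.

How high is that saddle point? The calculation gives a barrier in electronic energy above the minimum at the reactant end of the path at ωB97M-V/def2-TZVP//B3LYP-D3(BJ)/def2-SVP in the gas phase that comes to 31.6 kcal/mol. The path itself carries a barrier in electronic energy above the minimum at the reactant end of the path at B3LYP-D3(BJ)/def2-SVP in the gas phase that comes to 27.2 kcal/mol. The blind forecast of 29.0 kcal/mol for the barrier in electronic energy above the minimum at the reactant end of the path at B3LYP-D3(BJ)/def2-SVP in the gas phase came out 1.8 kcal/mol too high, which counts as a hit.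

Do the two drawn bonds change together or one after the other? O2-C8 is half changed at 44% of the stretch of the path in which the bonds change, and C9-C3 is half changed at 53% of that stretch. The blind forecast that O2-C8 would change before C9-C3 along the path has the numbers leaning in its favour: they put O2-C8 ahead, though not by enough on every measure for a firm call. On the overall course of the path, the forecast that the path would run in one stage holds: along the path the bonds change in one stage.

Then the same two bonds, C9-C3 and O2-C8, come up again: 74% into the stretch of the path in which the bonds change, the electronic energy at B3LYP-D3(BJ)/def2-SVP in the gas phase stands at 10.2 kcal/mol above the minimum at the reactant end of the path; C9-C3 is 1.83 Å long (bond order 0.76), O2-C8 is 2.15 Å long (0.13). At 74% of that stretch the path is not yet at its end: the energy there lies 32.9 kcal/mol above the minimum at the product end of the path. The step has a reaction energy of -22.7 kcal/mol in electronic energy between the minima at the two ends of the path at B3LYP-D3(BJ)/def2-SVP in the gas phase.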